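For the step `C/[N+:6]([CH2-:5])=[CH:4]/C.C/[CH:2]=[CH:1]\OC(F)(F)F>>C[N:6]1[CH2:5][C@@H:2](C)[C@@H:1](OC(F)(F)F)[C@@H:4]1C`, how high is the barrier, how long are the forming bonds at the transition state, and where along the path does that transition state lie?

The forecaster could see the structures and the bonds that change; it could see no number of the calculation. The step drawn here, read from left to right, is a 1,3-dipolar cycloaddition of an azomethine ylide to an alkene. Partner A is `[CH2-:5]/[N+:6](C)=[CH:4]\C`, which bears C4, C5 and N6, and partner B is `C/[CH:2]=[CH:1]\OC(F)(F)F`, which bears C1 and C2. As drawn, C1 carries the trifluoromethoxy group, C2 and C4 each carry a methyl group, N6 carries a methyl group, and C5 is the bare methylene end. Two bonds form, C4-C1 and C5-C2, and they close the ring of `C[C@@H:2]1[CH2:5][N:6](C)[C@@H:4](C)[C@@H:1]1OC(F)(F)F`, whose five ring atoms are N6, C5, C2, C1 and C4.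

The forecaster reasoned that the trifluoromethyl group would blunt the donation of the oxygen on C1. It thought partner B was therefore closer to neutral and unactivated, and it expected a moderate electronic barrier. It reasoned that the entropic penalty of joining two molecules would come on top of that. The forecaster expected the two new bonds to form in a coordinated way but unequally. It reasoned that C5 was the most carbanion-like end of partner A and that C2 carried only a methyl group, so C5-C2 should be the more advanced contact. The forecaster reasoned that C4-C1 would be the longer bond at the transition state since it joined two substituted carbons. It concluded that the transition state would sit roughly midway along the path and be central.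

Energies come first. Here the level is ωB97M-V/def2-TZVP//B3LYP-D3(BJ)/def2-SVP in the gas phase, energies are told in free energy (low modes after Grimme, 1 atm) and a barrier is measured from the separated molecules, save where something else is named. The climb to the transition state comes out in the calculation as a barrier of 18.4 kcal/mol in free energy (low modes after Grimme, 1 atm) above the separated molecules at ωB97M-V/def2-TZVP//B3LYP-D3(BJ)/def2-SVP in the gas phase. The blind forecast of 24.5 kcal/mol for the barrier in free energy (low modes after Grimme, 1 atm) above the separated molecules at ωB97M-V/def2-TZVP//B3LYP-D3(BJ)/def2-SVP in the gas phase came out 6.1 kcal/mol too high.

The transition state can be taken apart into its two distorted partners. The electronic distortion energy of partner A at B3LYP-D3(BJ)/def2-SVP in the gas phase, 8.2 kcal/mol, and that of partner B, 8.2 kcal/mol, are about the same. Opposite these costs stands an electronic interaction energy of -17.6 kcal/mol between the two distorted partners at the transition state at B3LYP-D3(BJ)/def2-SVP in the gas phase. The path ends at the closed ring, with a reaction energy that comes to -52.2 kcal/mol in free energy (low modes after Grimme, 1 atm) between the separate, relaxed molecules of the two sides at ωB97M-V/def2-TZVP//B3LYP-D3(BJ)/def2-SVP in the gas phase.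

The lengths of the forming bonds come next. The reacting atoms form a ring of five atoms in this endo transition state. The optimised structure has a C4-C1 distance of 2.40 Å at the transition state, against a C4-C1 distance of 1.55 Å at the product end of the path. The blind forecast of 2.38 Å for C4-C1 at the transition state came out 0.02 Å too short, which counts as a hit. The other forming bond shows a C5-C2 distance of 2.47 Å, against a C5-C2 distance of 1.53 Å at the product end of the path. The blind forecast of 2.18 Å for C5-C2 at the transition state came out 0.29 Å too short. C4-C1 at the transition state, 2.40 Å, is shorter than C5-C2, 2.47 Å. The blind forecast that C4-C1 would be the longer bond does not hold.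

Electrons remain to be followed. Bond orders are Wiberg bond orders in the IAO basis and charges are IAO charges, at B3LYP-D3(BJ)/def2-SVP. Between the two molecules, partner A has given up 0.18 e of charge at the transition state, and partner B has taken up 0.18 e of charge at the transition state. The forming bonds stand at a bond order of 0.26 for C4-C1 at the transition state and a bond order of 0.27 for C5-C2. Beside them stand a bond order of 1.32 for C4-N6, a bond order of 1.61 for C1-C2 and a bond order of 1.32 for C5-N6. Along the path the bonds change in one stage, and along the path C5-C2 and C4-C1 change together. At the transition state, C5-C2 and C4-C1 are about equally far along, with a synchronicity of 0.99 at the transition state. The two forming bonds have made 25% of their change in bond order on average at the transition state. The blind forecast that the transition state would be central does not hold: this is an early transition state.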